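Two carbons carry the substituents in the step `CC(=O)[C:9]#[N+:7][O-:2].COC(=O)[C:6](C(F)F)=[O:5]>>COC(=O)[C@@:6]1(C(F)F)[O:2][N:7]=[C:9](C(C)=O)[O:5]1`: C9 of the nitrile oxide bears an acetyl group, while the carbonyl carbon C6 bears a methyl ester group and a difluoromethyl group. The nitrile oxide unit runs from C9 through N7 to O2, with a formal positive charge on N7 and a formal negative charge on O2, and O5 is the oxygen of the carbonyl group at C6.

As drawn, from left to right, this step is a 1,3-dipolar cycloaddition of a nitrile oxide to a carbonyl group.

The new bonds C9-O5 and O2-C6 form in this step, O5-C6 drops to a single bond, and C9-N7 is drawn triple on the left and double on the right. In the drawn product, C6, O2, N7, C9 and O5 make up a ring of five atoms.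

How high is the saddle point between these molecules, and what becomes of that height when the kind of energy changes? The saddle point is one structure; the barrier quoted for it is several numbers, each correct in its own terms.

To begin, what follows is electronic energy at ωB97M-V/def2-TZVP on geometries from B3LYP-D3(BJ)/def2-SVP in the gas phase, with each barrier counted from the separated molecules, wherever nothing else is named. The calculation finds a barrier that comes to 4.8 kcal/mol above the separated molecules, in electronic energy at ωB97M-V/def2-TZVP//B3LYP-D3(BJ)/def2-SVP in the gas phase. Zero-point energy enters next, and the step then has a barrier that comes to 5.6 kcal/mol above the separated molecules, in electronic energy with zero-point energy at ωB97M-V/def2-TZVP//B3LYP-D3(BJ)/def2-SVP in the gas phase. Enthalpy gives a barrier that comes to 5.0 kcal/mol above the separated molecules, in enthalpy at ωB97M-V/def2-TZVP//B3LYP-D3(BJ)/def2-SVP in the gas phase. Turning to free energy in its harmonic form, the step has a barrier that comes to 19.3 kcal/mol above the separated molecules, in free energy (harmonic, 1 atm) at ωB97M-V/def2-TZVP//B3LYP-D3(BJ)/def2-SVP in the gas phase. Beside that barrier stands a companion figure: the barrier, counted from the separated molecules, rises by 14.5 kcal/mol when free energy (harmonic, 1 atm) takes the place of electronic energy at B3LYP-D3(BJ)/def2-SVP in the gas phase.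

The treatment of low modes after Grimme gives each vibration an entropy between that of a harmonic oscillator and that of a free rotor, closer to the rotor the softer the vibration, while zero-point energy and enthalpy stay harmonic. Under this treatment the step has a barrier that comes to 19.8 kcal/mol above the separated molecules, in free energy (low modes after Grimme, 1 atm) at ωB97M-V/def2-TZVP//B3LYP-D3(BJ)/def2-SVP in the gas phase.

The standard state is the remaining choice. In harmonic free energy, the step has a barrier that comes to 17.4 kcal/mol above the separated molecules, in free energy (harmonic, 1 M) at ωB97M-V/def2-TZVP//B3LYP-D3(BJ)/def2-SVP in the gas phase. With the low modes after Grimme, the step has a barrier that comes to 17.9 kcal/mol above the separated molecules, in free energy (low modes after Grimme, 1 M) at ωB97M-V/def2-TZVP//B3LYP-D3(BJ)/def2-SVP in the gas phase.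

Where does the step lead? It ends with a reaction energy of -32.6 kcal/mol between the minima at the two ends of the path, in electronic energy at ωB97M-V/def2-TZVP//B3LYP-D3(BJ)/def2-SVP in the gas phase. A second value is a reaction energy of -23.0 kcal/mol between the minima at the two ends of the path, in electronic energy at B3LYP-D3(BJ)/def2-SVP in the gas phase.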